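`CC(C)/[CH:6]=[S+:8]/[O-:1].Fc1cc(F)cc([C:2]#[CH:9])c1`

C6 carries an isopropyl group and one hydrogen, and it is double-bonded to S8, which bears O1. That is `CC(C)/[CH:6]=[S+:8]/[O-:1]`, drawn with a positive charge on S8, a negative charge on O1, and the isopropyl group trans to O1 across the double bond. The partner is `Fc1cc(F)cc([C:2]#[CH:9])c1`, a terminal alkyne. C2 is its internal carbon and carries a phenyl ring with two fluorines, both meta to the triple bond. C9 is the terminal carbon and carries one hydrogen. Note for later: five atoms react, C6, S8 and O1 from one molecule, C2 and C9 from the other.

The whole change, in one line: `CC(C)/[CH:6]=[S+:8]/[O-:1].Fc1cc(F)cc([C:2]#[CH:9])c1>>CC(C)[C@H:6]1[S:8][O:1][CH:9]=[C:2]1c1cc(F)cc(F)c1`.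

Two bonds form in the same step: C6-C2 forms, joining the carbon end of the first molecule to the aryl-bearing alkyne carbon, and O1-C9 forms, joining the oxygen end to the terminal alkyne carbon. C6-S8 drops to a single bond. C2-C9 drops to a double bond. S8 and O1 stay bonded to each other, and the formal charges are gone from the drawing of the product.

The product is `CC(C)[C@H:6]1[S:8][O:1][CH:9]=[C:2]1c1cc(F)cc(F)c1`, a five-membered ring that runs C6, S8, O1, C9, C2 and back to C6. The isopropyl group stays on C6, now a saturated ring carbon and a stereocentre, with its hydrogen still in place. The difluorophenyl ring stays on C2, so the two groups end up on neighbouring ring carbons. C9 keeps its hydrogen and now sits between O1 and C2. S8 carries no substituent and sits between C6 and O1.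

A card of this reaction's class is counted over 49 reactions that we have computed ourselves, each with a path that joins its two ends; each is, as drawn, a 1,3-dipolar cycloaddition of a sulfine (a thiocarbonyl oxide) to an alkyne; all of them are computed here along the path that bonds the substituted carbon of the alkyne to the carbon end of the dipole, and vary in the group trans to the oxygen on the thiocarbonyl S-oxide's hydrogen-bearing carbon and in the group on the triple bond. The level is ωB97M-V/def2-TZVP//B3LYP-D3(BJ)/def2-SVP in the gas phase, the energies are electronic, and a barrier counts from the separated molecules. From 14.8 kcal/mol to 23.4 kcal/mol run the middle eight tenths of the card's barriers; the median of all is 16.8 kcal/mol. How far such an estimate carries, the members show: left out in turn and given the median of the others, they are missed by 2.6 kcal/mol on the mean; for 53% of them the estimate lies within two kcal/mol. This reaction's own estimate, made without it, is 16.8 kcal/mol. Computed for this reaction itself, the barrier is 20.3 kcal/mol. Among the card's barriers this one lies inside the span that holds eight of ten. The estimate came out 3.5 kcal/mol too low, a miss larger than the card's mean error of 2.6 kcal/mol. At the saddle point, C6-C2 measures 2.29 Å to 2.43 Å in eight of ten of the card's reactions, 2.35 Å by the card's estimate and 2.40 Å in the calculation; O1-C9 measures 1.92 Å to 2.09 Å in eight of ten of the card's reactions, 2.02 Å by the card's estimate and 1.93 Å in the calculation. As judged by how far its bonds have changed, the saddle point is early.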